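`[H]/N=[C:4](/[CH:1]=[N:9]/C)[N:6](C)N`

This case turns on a ring of four reacting atoms at the saddle point, N6, C4, C1 and N9, in the reaction as drawn, `[H]/N=[C:4](/[CH:1]=[N:9]/C)[N:6](C)N>>C[N:9]([CH:1]=[C:4]=N)[N:6](C)N`. The bonds that change in this step: a nitrogen-nitrogen bond forms, a carbon-nitrogen bond breaks, a carbon-carbon single bond becomes a double bond and a carbon-nitrogen double bond becomes a single bond; the members of its class, steps that start from one molecule, drawn from a public data set and recomputed here, share this pattern. Membership goes by the changing bonds and by which of them share an atom, not by what else the molecule bears; the largest member has 9 non-hydrogen atoms.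

The reactant, `[H]/N=[C:4](/[CH:1]=[N:9]/C)[N:6](C)N`, is an open-chain molecule in which C4 carries three neighbours: the nitrogen N6, the carbon C1, and a doubly bonded imine nitrogen that bears one hydrogen. C1 bears one hydrogen and is doubly bonded to N9, and N9 carries a methyl group. N6 carries a methyl group and an amino group, and its third bond runs to C4. In this step N6-N9 forms and N6-C4 breaks. In the same step C4-C1 rises to a double bond, and C1-N9 drops to a single bond. The product, `C[N:6](N)[N:9](C)[CH:1]=[C:4]=N`, holds a new chain of three nitrogen atoms: the amino nitrogen, N6 and N9. N9 now bears the methyl group, N6 and C1, while C4 now bears two double bonds, one to C1 and one to the imine nitrogen.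

One level throughout, B3LYP-D3(BJ)/def2-SVP, gas phase, geometries and harmonic frequencies included; in this class one molecule passes through the saddle point; each barrier is taken from the minimum at the reactant end of the path. Vibrations keep half a quantum each even at absolute zero: the zero-point energy; its change on the way to the saddle point goes into the barrier. This step's barrier is 83.7 kcal/mol in electronic energy and 81.0 kcal/mol with zero-point energy: a correction of -2.7 kcal/mol. -2.1 kcal/mol is the median correction over 56 of the class's steps, and -2.8 kcal/mol to -1.5 kcal/mol holds four in five of them; the step told here lies inside that range. With only the electronic barrier of a further step in hand: take off 2.1 kcal/mol, keep 0.7 kcal/mol as margin; at least four of five counted steps lay inside. What the median correction gives here, 81.6 kcal/mol, misses the computed 81.0 kcal/mol by 0.6 kcal/mol: inside the margin.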